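The question is which bonds change in the step `C[NH:6][CH:8](C)[CH2:5]O.[NH:9]=[CH2:1]>>C/[N:6]=[CH:8]/C.O[CH2:5][CH2:1][NH2:9]`, and where this step stands in its class. In `C[NH:6][CH:8](C)[CH2:5]O`, an amino alcohol, the amine nitrogen N6 bears a methyl group and H6 and is bonded to C8. C8 bears a methyl group and one hydrogen. Next to it stands C5, a methylene carbon that bears the hydroxyl group. `[CH2:1]=[NH:9]` is methanimine: C1 is an unsubstituted methylene end, doubly bonded to N9, and N9 bears one hydrogen. All four species are neutral as drawn. Steps of two public data sets, computed anew, with the same pattern of forming, breaking and order-changing bonds between the same elements make up its class.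

Two bonds break in the amino alcohol. C5-C8 breaks, the carbon-carbon bond that joins the hydroxyl-bearing methylene to the amine carbon, and H6-N6 breaks, the bond from the amine nitrogen to its hydrogen. Two bonds form to the imine. C5-C1 forms, a new carbon-carbon bond from that methylene to the methylene end of the imine, and N9-H6 forms, a new bond from the imine nitrogen to H6. In the same step C8-N6 rises to a double bond and C1-N9 drops to a single bond. The reacting atoms C5, C1, N9, H6, N6 and C8 form a ring of six atoms at the transition state. In `C/[CH:8]=[N:6]/C` the new feature is the double bond between C8 and N6: C8 keeps its methyl group and its hydrogen, and N6 keeps its methyl group and bears no hydrogen. In `[NH2:9][CH2:1][CH2:5]O` the new feature is the C5-C1 bond, which links the hydroxyl-bearing methylene to a methylene that bears an amino group, N9 now with two hydrogens, the former H6 among them.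

Geometries from B3LYP-D3(BJ)/def2-SVP; on them electronic energies in the gas phase, barriers from the separated molecules. +2.2 kcal/mol: by so much this step's barrier moves from M06-2X/def2-TZVP, 74.8 kcal/mol, to ωB97M-V/def2-TZVP, 77.0 kcal/mol. Among the 88 steps of its class computed alike the median move is +1.9 kcal/mol; between +0.4 kcal/mol and +2.6 kcal/mol lie eight of ten: this step lies inside that span. A next step of this class computed alike: its barrier at M06-2X/def2-TZVP plus the class's median, give or take 1.5 kcal/mol, is what to expect at ωB97M-V/def2-TZVP: it held in eight of ten or more of these steps. On this step itself 74.8 kcal/mol with the median added gives 76.7 kcal/mol, 0.3 kcal/mol from the 77.0 kcal/mol at ωB97M-V/def2-TZVP: within that allowance; with nothing added the two barriers lie 2.2 kcal/mol apart; this step is one of the 88 steps counted.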